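A: The forecaster could see the drawn structures, the list of bonds that change, and the method. It could see no geometry of the saddle point and no energy.

B: Then set out the structures for me.

A: The reactant is `C[C:5]1(C)O[C:2](=O)[N:3](O)[C:1]1=O`, a ring of five atoms. C5 carries two methyl groups and is bonded to the ring oxygen and to C1. N3 carries a hydroxyl group and stands between C2 and C1. The products are `C[C:5]1(C)O[C:2]1=O`, a ring of three atoms, and `O=[C:1]=[N:3]O`.

B: Which bonds change between the two sides?

A: C5-C2 forms. C5-C1 breaks. N3-C2 breaks. The reacting atoms C5, C1, N3 and C2 make a ring of four atoms at the saddle point.

B: What did the forecaster make of that?

A: The forecaster reasoned that a carbon-carbon bond and an amide-type carbon-nitrogen bond have to be given up while a three-membered ring is built. It thought that C2 would be reluctant to accept a further neighbour. The forecaster judged the help from the hydroxyl group on nitrogen and from the two methyl groups to be small against that cost. It therefore expected a high barrier.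

B: And the look of the transition state?

A: The forecaster argued that the saddle point should look much like the products, so it expected a late one. It expected the carbon-carbon bond to be greatly stretched. It expected the carbon-nitrogen bond to be partly broken but interacting.

B: Next the geometry.

A: The calculation gives lengths of 1.65 Å for C5-C2 and 2.52 Å for C5-C1 and 1.58 Å for N3-C2 at the transition state.

B: Which measure do you use beside the lengths?

A: A word on terms: by bond order is meant the Wiberg bond order in the IAO basis, by charge the IAO charge, at B3LYP-D3(BJ)/def2-SVP on the data set's geometries. On the two breaking bonds, the bond order of N3-C2 at the transition state, 0.67, is larger than that of C5-C1, 0.11. For the new bond the calculation gives a bond order of 0.61 for C5-C2 at the transition state.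

B: How far has each changed?

A: By share of change, C5-C1 has made 88% of its change in bond order, and N3-C2 has made 38% of its change in bond order. For the new bond, C5-C2 has made 66% of its change in bond order. Over the set, on average the three forming and breaking bonds stand at 64% of their change in bond order.

B: Before any energy, the convention please.

A: Here it is: energies are given in electronic energy at B3LYP-D3/TZVP in the gas phase, unless something else is named, and a barrier is counted from the reactant as the data set optimised it on its own. The energies are the RGD1 data set's own, at B3LYP-D3/TZVP; the set assigned the saddle point to this reaction with a trained classifier and reports no path followed from it at a DFT level; bond orders and charges are ours, at B3LYP-D3(BJ)/def2-SVP on the data set's geometries.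

B: How high is the climb?

A: The calculation gives a barrier of 99.6 kcal/mol in electronic energy at B3LYP-D3/TZVP in the gas phase (above the reactant as the data set optimised it on its own).

B: And the two sides against each other?

A: It gives a reaction energy of 58.7 kcal/mol in electronic energy at B3LYP-D3/TZVP in the gas phase (between the molecules of the two sides, each as the data set optimised it on its own). For the way back it gives a reverse barrier of 40.8 kcal/mol in electronic energy at B3LYP-D3/TZVP in the gas phase (above the separate products, each as the data set optimised it on its own).

B: Then the verdicts, one at a time. The barrier?

A: On the barrier, the blind forecast of 55.0 kcal/mol for the barrier in electronic energy at B3LYP-D3/TZVP in the gas phase (above the reactant as the data set optimised it on its own) came out 44.6 kcal/mol too low.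

B: The position of the saddle point?

A: On that, the blind forecast that the transition state would be late holds: the saddle point is late.

B: The carbon-carbon distance?

A: On that length, the blind forecast of 2.30 Å for C5-C1 at the transition state came out 0.22 Å too short.

B: And the carbon-nitrogen distance?

A: There, the forecast of 2.00 Å for N3-C2 came out 0.42 Å too long.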